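The step as drawn is `N#C[C:3]([CH:1]=[CH2:8])=[CH2:6].C[C:9](c1ccccc1)=[S:5]>>C[C@:9]1(c2ccccc2)[CH2:6][C:3](C#N)=[CH:1][CH2:8][S:5]1`. A cyano group sits on C3, which is bonded to the methylene end C6 and to C1, and C1 in turn carries the other methylene end, C8. At the far side of the arrow's left, C9 bears a methyl group and a phenyl ring and is double-bonded to S5.

C6-C9 and C8-S5 are the two new bonds. C3-C1 rises to a double bond, while C6-C3, C1-C8 and C9-S5 each drop to a single bond. The product holds a ring of six atoms, and sulfur is one of them.

The step drawn here, read from left to right, is a hetero-Diels-Alder reaction of a diene with a thiocarbonyl compound.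

How high is the barrier of this step, and what does the number depend on? One convention comes in here: unless the sentence names something else, read every energy as electronic energy at ωB97M-V/def2-TZVP on geometries from B3LYP-D3(BJ)/def2-SVP in the gas phase and every barrier as measured from the separated molecules. The calculation assigns the step a barrier of 12.9 kcal/mol above the separated molecules, in electronic energy at ωB97M-V/def2-TZVP//B3LYP-D3(BJ)/def2-SVP in the gas phase.

What becomes of that number once the vibrations count? The zero-point term is the place to start. The step then has a barrier of 14.1 kcal/mol above the separated molecules, in electronic energy with zero-point energy at ωB97M-V/def2-TZVP//B3LYP-D3(BJ)/def2-SVP in the gas phase.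

What about heat terms? Next in line stands a barrier of 13.5 kcal/mol above the separated molecules, in enthalpy at ωB97M-V/def2-TZVP//B3LYP-D3(BJ)/def2-SVP in the gas phase. In direct comparison, the barrier, counted from the separated molecules, moves by 0.6 kcal/mol when enthalpy takes the place of electronic energy at B3LYP-D3(BJ)/def2-SVP in the gas phase: the two values count as about the same.

And the free energy? Here the step has a barrier of 27.9 kcal/mol above the separated molecules, in free energy (harmonic, 1 atm) at ωB97M-V/def2-TZVP//B3LYP-D3(BJ)/def2-SVP in the gas phase. Put as a shift, the barrier, counted from the separated molecules, rises by 15.0 kcal/mol when free energy (harmonic, 1 atm) takes the place of electronic energy at B3LYP-D3(BJ)/def2-SVP in the gas phase.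

Does the handling of the low modes matter? Changing it leads to a barrier of 28.5 kcal/mol above the separated molecules, in free energy (low modes after Grimme, 1 atm) at ωB97M-V/def2-TZVP//B3LYP-D3(BJ)/def2-SVP in the gas phase.

One choice remains, the standard state. The standard state of a free energy for dissolved species is the fixed concentration at which each species is taken to be present. Referred to that concentration, the step has a barrier of 26.0 kcal/mol above the separated molecules, in free energy (harmonic, 1 M) at ωB97M-V/def2-TZVP//B3LYP-D3(BJ)/def2-SVP in the gas phase. Its counterpart for the low modes is a barrier of 26.6 kcal/mol above the separated molecules, in free energy (low modes after Grimme, 1 M) at ωB97M-V/def2-TZVP//B3LYP-D3(BJ)/def2-SVP in the gas phase. Put as a shift, the barrier, counted from the separated molecules, rises by 13.7 kcal/mol when free energy (low modes after Grimme, 1 M) takes the place of electronic energy at B3LYP-D3(BJ)/def2-SVP in the gas phase.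

What if the geometries stay and the level of theory changes? Side by side, the barrier in electronic energy above the separated molecules in the gas phase, always with the saddle point and the minima on both sides as optimised at B3LYP-D3(BJ)/def2-SVP, comes to 6.2 kcal/mol at B3LYP-D3(BJ)/def2-SVP, 12.3 kcal/mol at M06-2X/def2-TZVP, 4.7 kcal/mol at PBE0-D3(BJ)/def2-SVP, 7.5 kcal/mol at PBE0-D3(BJ)/def2-TZVP and 12.9 kcal/mol at ωB97M-V/def2-TZVP.

How do these compare with the level that produced the geometries? For the first of the others, from B3LYP-D3(BJ)/def2-SVP to M06-2X/def2-TZVP//B3LYP-D3(BJ)/def2-SVP the barrier, counted from the separated molecules, rises by 6.1 kcal/mol; both barriers are in electronic energy in the gas phase. For the second, from B3LYP-D3(BJ)/def2-SVP to PBE0-D3(BJ)/def2-SVP//B3LYP-D3(BJ)/def2-SVP the barrier, counted from the separated molecules, falls by 1.5 kcal/mol; both barriers are in electronic energy in the gas phase. For the third, from B3LYP-D3(BJ)/def2-SVP to PBE0-D3(BJ)/def2-TZVP//B3LYP-D3(BJ)/def2-SVP the barrier, counted from the separated molecules, rises by 1.3 kcal/mol; both barriers are in electronic energy in the gas phase.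

Where does the step lead?

The step shows a -31.1 kcal/mol reaction energy between the minima at the two ends of the path, in electronic energy at B3LYP-D3(BJ)/def2-SVP in the gas phase.

It also shows a -36.2 kcal/mol reaction energy between the minima at the two ends of the path, in electronic energy at ωB97M-V/def2-TZVP//B3LYP-D3(BJ)/def2-SVP in the gas phase.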